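How high is the barrier when the radical carbon of the substrate meets the acrylonitrile? Here is the step as drawn, with the reacting atoms labelled: `C1([C@H](CCCCN1[CH:7]C)NC([C@H](Cc1ccccc1)S)=O)=O.N#C[CH:3]=[CH2:4]>>C[C@H:7](N1C([C@@H](NC(=O)[C@@H](S)Cc2ccccc2)CCCC1)=O)[CH2:4][CH:3]C#N`. The drawing shows an attack of a carbon radical on an alkene that carries an acceptor group.

Start with the left side. Which groups sit on the reacting atoms? In the substrate, C7 bears a methyl group, one hydrogen and the ring nitrogen of a cyclic amide. In the acrylonitrile, C4 is the methylene end of the alkene, and C3 carries the cyano group. Which bonds have to change? One bond forms, C7-C4, and nothing breaks. C4-C3 turns into a single bond, and on the right side C3 holds the unpaired electron beside the cyano group.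

So you have two questions for the transition state. How close are C7 and C4 there, and what has become of C4-C3? The calculation places C7-C4 at 2.26 Å in the transition structure, beside C4-C3 measuring 1.36 Å at the saddle point. Now set the other two pictures of the alkene bond next to that: you have C4-C3 of length 1.33 Å at the path's reactant end, and then C4-C3 at 1.49 Å in the path's last minimum. The new bond itself shows C7-C4 at 1.55 Å at the product end of the path.

Now for the energy: counting starts at the complex of the two partners, in gas-phase electronic energy. The origin of both energies and geometries is a neural network potential, OrbMol v2. How high is the climb, then? The calculation shows a barrier of 7.4 kcal/mol. And where does the step finish? Last comes a reaction energy of -21.6 kcal/mol from the first minimum to the last. Just one starting arrangement and conformer of the partners was followed. The potential imitates ωB97M-V/def2-TZVPD.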